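The bonds to be made in `C[C:6](O[C:7](N)=[O:3])=[C:4](C)C>>C[C@@:6]12O[C@:7]1(N)[O:3][C:4]2(C)C` are C7-C6 and C4-O3, and the bonds that drop to single bonds are C6-C4 and C7-O3. The steps classed with this one are steps that start from one molecule, taken from a public data set and computed anew; they share one pattern of bonds with it: a carbon-carbon bond forms, a carbon-oxygen bond forms, a carbon-carbon double bond becomes a single bond and a carbon-oxygen double bond becomes a single bond. Of a structure only the changing bonds, and which of them have an atom in common, decide on membership; 9 non-hydrogen atoms is the largest member's size. The reactant is one open-chain molecule, a carbamate in which an unlabelled ester oxygen links C7 to C6. The carbon-carbon double bond C6-C4 carries three methyl groups, one on C6 and two on C4, and C6 also bears the ester oxygen. C7 bears the amino group and is double-bonded to O3. The two double bonds of the reactant are linked through the ester oxygen, and each new bond joins an atom of the one to an atom of the other. At the saddle point the reacting atoms form a ring of four atoms. The product is bicyclic and has no double bond. Its new four-membered ring runs through C6, C7, O3 and C4, and its new three-membered ring holds C6, C7 and the ester oxygen, with the C7-C6 bond shared between them. C6 now bears its methyl group, the ester oxygen, C7 and C4; C7 bears the amino group, the ester oxygen, O3 and C6; C4 bears its two methyl groups, C6 and O3. Counted from the minimum at the reactant end of the path: electronic energies, gas phase, geometries from B3LYP-D3(BJ)/def2-SVP throughout. From B3LYP-D3(BJ)/def2-SVP to ωB97M-V/def2-TZVP this step's barrier goes from 79.4 kcal/mol to 77.6 kcal/mol: by -1.8 kcal/mol. Eight of ten of the 118 steps of its class computed alike show a move between -4.7 kcal/mol and -1.2 kcal/mol, with a median of -2.7 kcal/mol: this step lies inside that span. What carries over to a next step computed alike is the barrier at B3LYP-D3(BJ)/def2-SVP plus the class's median, with an allowance of 2.0 kcal/mol, as an estimate of the barrier at ωB97M-V/def2-TZVP: it held in eight of ten or more of these steps. This step's own barriers, 79.4 kcal/mol at B3LYP-D3(BJ)/def2-SVP and 77.6 kcal/mol at ωB97M-V/def2-TZVP, differ by 1.8 kcal/mol; with the median added the sum reads 76.7 kcal/mol and misses by 0.9 kcal/mol: within the allowance. This step is one of the 118 steps counted.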